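Follow the ring closure `C[N+:2]([CH-:9][C:6](Oc1ccccc1)=[CH2:7])=[CH2:4]>>C[N:2]1[CH:9]=[C:6](Oc2ccccc2)[CH2:7][CH2:4]1` along its path, and state where the transition state lies and how high the barrier stands.

At the reactant end of the path stands `C[N+:2]([CH-:9][C:6](Oc1ccccc1)=[CH2:7])=[CH2:4]`, an open chain with no ring apart from the phenyl ring of the phenoxy group. N2 carries a methyl group, a double bond to the methylene carbon C4 and a single bond to C9. N2 bears the formal positive charge and C9 the formal negative charge. C9 is bonded to C6, which holds the phenoxy group and a double bond to the methylene carbon C7. C4 and C7 are the two ends of the chain, and in this structure they share no bond.

The other side of the arrow shows `C[N:2]1[CH:9]=[C:6](Oc2ccccc2)[CH2:7][CH2:4]1`, which has no formal charges and holds a five-membered ring. That ring runs from N2 to C9, C6, C7, C4 and back to N2. C4 and C7 each keep two hydrogens and C9 keeps one, so no hydrogen moves. One bond forms, C4-C7. Read across the arrow, N2-C4 drops to a single bond, C9-C6 rises to a double bond and C6-C7 drops to a single bond. The methyl group stays on N2 and the phenoxy group stays on C6.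

The step drawn here, read from left to right, is a 1,5-electrocyclisation of a C-vinyl azomethine ylide. The path has a single stage.

Unless something else is named, an energy here is an electronic energy at B3LYP-D3(BJ)/def2-SVP in the gas phase, and a barrier is counted from the minimum at the reactant end of the path. The bond orders are of Wiberg's kind, in the IAO basis and the charges are IAO charges.

The bond to watch along the path is C4-C7, which joins the two methylene ends. At 2% of the stretch of the path in which the bonds change the electronic energy at B3LYP-D3(BJ)/def2-SVP in the gas phase is 6.0 kcal/mol above the minimum at the reactant end of the path, with C4-C7 at 2.83 Å (bond order 0.19).

Where does the transition state lie? The transition state comes at 40% of the stretch of the path in which the bonds change.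

How high is the barrier? The climb comes out as a barrier of 11.9 kcal/mol in electronic energy above the minimum at the reactant end of the path at B3LYP-D3(BJ)/def2-SVP in the gas phase. Beside it stands a barrier of 11.4 kcal/mol in electronic energy above the minimum at the reactant end of the path at ωB97M-V/def2-TZVP//B3LYP-D3(BJ)/def2-SVP in the gas phase.

How far has the bond change come at the transition state? Judged by how far the bond change has come at the transition state, 35% (under 40% early, over 60% late), the transition state is early; the per cent of the stretch says where it lies on the way, which is another measure.

At what point of the stretch is the change in C4-C7 at its midpoint? C4-C7 reaches half of its change at 51% of the stretch of the path in which the bonds change.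

The next point to read is again one of C4 and C7. At 77% of the stretch of the path in which the bonds change the electronic energy at B3LYP-D3(BJ)/def2-SVP in the gas phase is 2.7 kcal/mol below the minimum at the reactant end of the path, with C4-C7 at 1.95 Å (bond order 0.84).

The point at 77% of that stretch is not the path's end: its energy stands 30.5 kcal/mol above the minimum at the product end of the path. The step has a reaction energy in electronic energy between the minima at the two ends of the path at B3LYP-D3(BJ)/def2-SVP in the gas phase that comes to -33.2 kcal/mol.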